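`CN(C)C(=O)[CH:3]=[N+:7]=[N-:5].C[C:4]([N+](=O)[O-])=[CH2:1]`

As drawn, C3 of `CN(C)C(=O)[CH:3]=[N+:7]=[N-:5]` carries one hydrogen and a dimethylamide group, attached through its carbonyl carbon, and is doubly bonded to N7. N7 bears a formal positive charge and is doubly bonded to N5, the terminal nitrogen, which bears a formal negative charge. In the alkene `C[C:4]([N+](=O)[O-])=[CH2:1]`, C4 carries a methyl group and a nitro group and is doubly bonded to C1, a methylene end with two hydrogens. The right-hand side of the drawing is the single molecule `CN(C)C(=O)[C@@H:3]1[N:7]=[N:5][C@@:4](C)([N+](=O)[O-])[CH2:1]1`. As drawn, from left to right, this step is a 1,3-dipolar cycloaddition of a diazo compound to an alkene. The product holds a ring of five atoms, in the sequence C3, N7, N5, C4, C1. Two bonds are new on the product side: C3-C1 forms between the carbon bearing the dimethylamide group and the methylene end, and N5-C4 forms between the terminal nitrogen and the carbon that carries the methyl and nitro groups. No pair of atoms bonded on the reactant side comes apart. C3-N7 drops to a single bond, and C1-C4 drops to a single bond. The formal charges on N7 and N5 are absent from the product. C3 and C4 are drawn there as stereocentres: C3 holds the dimethylamide group and one hydrogen, and C4 holds the methyl and nitro groups.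

All energies are electronic energies in the gas phase; reaction energies are differences between the separate, relaxed molecules of the two sides; both levels are run on one set of geometries, from B3LYP-D3(BJ)/def2-SVP. For this step the calculation gives a reaction energy of -31.2 kcal/mol at B3LYP-D3(BJ)/def2-SVP and of -24.9 kcal/mol at B3LYP-D3(BJ)/def2-TZVP, a shift of +6.3 kcal/mol. In this class, with 719 steps counted, the median shift is +4.7 kcal/mol, with eight of ten between +3.8 kcal/mol and +6.3 kcal/mol; among those counted, this step lies at the upper end of that span. On a further step of the class, the estimate of the reaction energy at B3LYP-D3(BJ)/def2-TZVP is the value at B3LYP-D3(BJ)/def2-SVP plus 4.7 kcal/mol, with a margin of 1.6 kcal/mol, that span's farthest reach from its median; such a margin covers the move from one level to the other and says nothing of the error left at the second. This step by the rule: -31.2 kcal/mol plus 4.7 kcal/mol comes to -26.5 kcal/mol; the calculation at B3LYP-D3(BJ)/def2-TZVP has -24.9 kcal/mol, 1.6 kcal/mol away, inside the margin. For steps of this kind the more reliable ωB97M-V/def2-TZVP puts the reaction energy about 11 kcal/mol lower than B3LYP-D3(BJ)/def2-TZVP does, which would make it about -36 kcal/mol for this step.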